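`FC(F)(F)[C:5]1=[C:6](c2ccoc2)[C@@H:1]2CC[C@H:8]1[C:7]2=[O:3]>>[O+:3]#[C-:7].FC(F)(F)[C:5]1=[CH:8]CC[CH:1]=[C:6]1c1ccoc1`

`Fc1cccc([C:6]2=[C:5](C(F)(F)F)[C@@H:8]3CC[C@H:1]2[C:7]3=[O:3])c1>>[O+:3]#[C-:7].Fc1cccc([C:6]2=[CH:1]CC[CH:8]=[C:5]2C(F)(F)F)c1`

Each of the two reactions drawn here, read from left to right, is a cheletropic loss of carbon monoxide from a cyclic ketone to a diene.

Same in both: the reactant is a bridged bicyclic ketone. The carbonyl carbon C7 is a one-atom bridge, double-bonded to O3 and joined to the bridgehead carbons C1 and C8. A two-carbon bridge of two methylene groups links those bridgeheads on one side. On the other side is the double bond between C5 and C6, with C5 attached to C8 and C6 attached to C1. C5 bears a trifluoromethyl group in both members.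

Bond changes, as drawn, also the same in both: two bonds break, C1-C7 and C8-C7, and C7 leaves with O3 as carbon monoxide. C7-O3 is drawn double in the ketone and triple in carbon monoxide. C1-C6 rises to a double bond. C5-C8 rises to a double bond. C6-C5 drops to a single bond.

The one group that differs is on C6: a furan ring in the 3-furyl member, bonded through a ring carbon that has no bond to the ring oxygen, and a phenyl ring with fluorine meta to the point of attachment in the 3-fluorophenyl member. C6 has no bond to C7. It is next to C1, one of the two atoms that lose a bond to C7, and it is an end of the new double bond C1-C6.

Each reaction gives carbon monoxide and a six-membered carbocyclic diene. Its ring keeps both methylene groups, and the trifluoromethyl group and the varied group stand on neighbouring ring carbons.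

The level and the medium stay the same throughout: B3LYP-D3(BJ)/def2-SVP, in the gas phase; both members' barriers are counted from the reactant at its lowest located minimum; one set of geometries, from B3LYP-D3(BJ)/def2-SVP, serves both kinds of energy, and the harmonic frequencies come from there too; gaps of 1.0 kcal/mol or less are left uncalled; to get the zero-point-corrected energy, the harmonic vibrations' zero-point energy is added to the electronic energy.

In electronic energy the calculation gives 36.6 kcal/mol for the 3-furyl member and 35.4 kcal/mol for the 3-fluorophenyl member: the 3-fluorophenyl member has the lower one, by 1.2 kcal/mol.

In the zero-point-corrected energy, the 3-furyl member has a barrier of 34.1 kcal/mol and the 3-fluorophenyl member one of 32.8 kcal/mol; between the two lies a gap of 1.3 kcal/mol, the 3-fluorophenyl member being the lower.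

Between electronic energy and the zero-point-corrected energy the two barriers move by -2.5 kcal/mol (the 3-furyl member) and -2.6 kcal/mol (the 3-fluorophenyl member); the gap between the two, counted as the 3-fluorophenyl member's barrier less the 3-furyl member's, changes from -1.2 kcal/mol to -1.3 kcal/mol, by 0.1 kcal/mol.

Taking the counted pairs of the class together, 320 pairs of 264 reactions, a single barrier moves by a median of 2.6 kcal/mol, the gap of a pair by a median of 0.1 kcal/mol, signs left aside; eight of ten gaps keep within 0.2 kcal/mol; among the 131 pairs with a called gap in electronic energy the order is the same in the zero-point-corrected energy for 125, the other way round for none and too close to call for 6; this pair is among those counted.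

If a further pair of this class is in question, the gap in electronic energy carries over to the zero-point-corrected energy as it is, within 0.2 kcal/mol in eight cases of ten; a barrier by itself moves by 2.6 kcal/mol in the median, at least twice as far as a gap (0.1 kcal/mol); what is counted is how the change of the kind of energy carries through a pair, not the error of the harmonic treatment.

The gap of this pair moves by 0.1 kcal/mol, which lies within the 0.2 kcal/mol of eight in ten; the pair's order holds: the 3-fluorophenyl member has the lower barrier in electronic energy and in the zero-point-corrected energy.

How often such an estimate holds was counted on some computed cases of the class; for further cases it may hold less often.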